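On the reactant side stand an aldehyde with an isopropyl group on its carbonyl carbon and hydroxylamine, a nitrogen that carries a hydroxyl group and two hydrogens: `C[CH:3](C)[CH:8]=O.O[NH2:9]>>C[CH2:3]C.O=[CH:8][NH:9]O`. The products are propane and an N-hydroxy formamide. Two bonds form, C3-H9 and C8-N9; two bonds break, N9-H9 and C3-C8. The reacting atoms make a ring of four atoms at the transition state, and at either end of the path the molecules lie side by side in one complex.

In e, and in the order reactant end of the path, transition state, product end, the named atoms bear these IAO charges, at B3LYP-D3(BJ)/def2-SVP: H9 0.25, 0.29, 0.11; N9 -0.38, -0.17, -0.13; C8 0.29, 0.26, 0.28; C3 -0.13, -0.29, -0.22.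

C3 is the central carbon of the isopropyl group, bonded as drawn to two methyl groups and to the carbonyl carbon C8, and among the named atoms C3 has become more negative by 0.16 e on the way to the transition state, more than any other. N9 is the nitrogen of hydroxylamine, with the hydroxyl oxygen next to it, and the largest shift toward positive charge among the named atoms on the way to the transition state is N9's: 0.21 e.

Again reactant end, transition state, product end of the path: the Wiberg orders (IAO basis, at B3LYP-D3(BJ)/def2-SVP) of the bonds that change: C3-H9 0.00, 0.29, 0.95; C8-N9 0.03, 0.79, 1.27; N9-H9 0.93, 0.45, 0.00; C3-C8 0.98, 0.41, 0.00.

C8-N9 joins the aldehyde carbon to the nitrogen, and C3-H9 puts the nitrogen's hydrogen onto the isopropyl carbon; among the bonds that form or break the one furthest along at the transition state is C8-N9, which forms, at 61% of its change in bond order; the one least far along is C3-H9, which forms, at 31%. The transition state has a single imaginary frequency of 1743i cm-1; of the stretching of the four forming and breaking bonds in that mode C3-H9 makes up the largest share, 62%. Added up over the changing bonds that end at one atom, the Wiberg orders at the reactant end of the path, at the transition state and at the product end come to: C3 (C3-H9 and C3-C8): 0.98, 0.70, 0.95, lowest at the transition state; N9 (C8-N9 and N9-H9): 0.96, 1.24, 1.27, at the transition state neither lowest nor highest by as much as 0.10.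

For this exchange of the isopropyl group on C8 against the nitrogen, the calculation gives a barrier in electronic energy above the separated molecules at ωB97M-V/def2-TZVP//B3LYP-D3(BJ)/def2-SVP in the gas phase that comes to 63.7 kcal/mol.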